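How far, and which way, does the barrier of this step differ between two levels of theory on one set of geometries, does the step go with its class, and what allowance does that give for a next step of the class? The step as drawn is `C[OH:7].[H]/N=[C:5](/C)[CH2:6]ON>>NO[CH3:6].[H]/N=[C:5](/C)[O:7]C`. A carbon-hydrogen bond forms, a carbon-oxygen bond forms, a carbon-carbon bond breaks and a hydrogen-oxygen bond breaks: this step and the other members of its class, steps that start from two molecules, taken from a public data set and computed anew, share this pattern of bonds. Of a structure only the changing bonds, and which of them have an atom in common, decide on membership; 10 non-hydrogen atoms is the largest member's size. On one side stands methanol, whose O7 bears a methyl group and H7. On the other stands an imine: C5 carries a methyl group, a double bond to a nitrogen with one hydrogen on it, and the methylene carbon C6. The second substituent on C6 is an aminooxy group, an oxygen joined to an amino nitrogen. Neither molecule carries a formal charge. Four atoms react, two bonds break and two form. O7-H7 breaks and C5-C6 breaks, while C6-H7 forms and C5-O7 forms, all in the same step. At the saddle point C5, C6, H7 and O7 make up a ring of four atoms. Two new molecules leave the step: in methoxyamine C6 now bears the former H7 and is a methyl carbon on the aminooxy oxygen, and in methyl acetimidate C5 now bears O7 with its methyl group. On geometries from B3LYP-D3(BJ)/def2-SVP throughout: electronic energies in the gas phase, with barriers from the separated molecules. At B3LYP/def2-SVP this step's barrier is 74.7 kcal/mol, at B3LYP-D3(BJ)/def2-SVP 70.2 kcal/mol: a move by -4.5 kcal/mol. Among the 69 steps of its class computed alike the median move is -4.2 kcal/mol; between -5.2 kcal/mol and -3.4 kcal/mol lie eight of ten: this step lies inside that span. A next step of this class computed alike: its barrier at B3LYP/def2-SVP plus the class's median, give or take 1.0 kcal/mol, is what to expect at B3LYP-D3(BJ)/def2-SVP: it held in eight of ten or more of these steps. This step's own barriers, 74.7 kcal/mol at B3LYP/def2-SVP and 70.2 kcal/mol at B3LYP-D3(BJ)/def2-SVP, differ by 4.5 kcal/mol; once the median is added the distance is 0.3 kcal/mol (the sum: 70.5 kcal/mol): within the allowance. This step is itself among the 69 steps counted.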